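`N#C[C:4]#[N+:1][O-:6].O=C1CCC[CH:3]=[C:7]1F>>N#C[C:4]1=[N:1][O:6][C@H:3]2CCCC(=O)[C@@:7]12F`

`Br[C:4]#[N+:1][O-:6].O=C1CCC[CH:3]=[C:7]1F>>O=C1CCC[C@H:3]2[O:6][N:1]=[C:4](Br)[C@@:7]12F`

As drawn, from left to right, either reaction is a 1,3-dipolar cycloaddition of a nitrile oxide to an alkene.

The single change between the two structures is the group on C4 of the nitrile oxide: a cyano group in the cyano member, a bromine atom in the bromo member. This group sits directly on C4, an atom that gains a bond in the cycloaddition. Each nitrile oxide supplies a chain of three reacting atoms, C4, N1 and O6, drawn with a triple bond C4-N1, a positive formal charge on N1 and a negative formal charge on O6. The alkene partner is one molecule in both members, a six-membered cyclic ketone with a ring double bond C7-C3. C7 bears fluorine and is joined to the carbonyl carbon, and C3 bears one hydrogen. Two bonds form: C4-C7 and O6-C3. No bond breaks as drawn. C7-C3 drops to a single bond, and C4-N1 is drawn as a double bond in the product. Each product is a neutral bicycle, in which a five-membered ring of C4, N1, O6, C3 and C7 is fused to the six-membered ring of the ketone. C4 keeps its varied group, C7 its fluorine, and the carbonyl group stands unchanged.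

Both members' barriers are counted from the separated molecules; one set of geometries, from the gas phase, serves both media; no lower barrier is named where the two lie within 1.0 kcal/mol; the kind of energy and the level stay the same throughout: electronic energy, at B3LYP-D3(BJ)/def2-SVP.

In the gas phase, the cyano member has a barrier of 11.4 kcal/mol and the bromo member one of 5.5 kcal/mol; the gap is 5.9 kcal/mol, and the lower barrier is the bromo member's.

In a conductor-like polarizable continuum model of toluene the barrier is 11.7 kcal/mol for the cyano member and 6.6 kcal/mol for the bromo member: the bromo member has the lower barrier, by 5.1 kcal/mol.

Between the gas phase and the conductor-like model of toluene the two barriers move by +0.3 kcal/mol (the cyano member) and +1.1 kcal/mol (the bromo member); the gap, the bromo member's barrier less the cyano member's, goes from -5.9 kcal/mol to -5.1 kcal/mol: a move of 0.8 kcal/mol.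

Taking the counted pairs of the class together, 781 pairs of 884 reactions, the same change of medium moves a barrier by 0.9 kcal/mol in the median and a pair's gap by 0.2 kcal/mol, sizes without sign; eight of ten gaps move by 0.4 kcal/mol or less; where the gap is called in the gas phase, in 445 pairs, the order holds in the conductor-like model of toluene in 420, turns in none and is too close to call in 25; this pair is among those counted.

Should a further pair of this class come up, carry the gap over from the gas phase to the conductor-like model of toluene unchanged and allow 0.4 kcal/mol, which covers eight cases of ten; against a gap's 0.2 kcal/mol, a barrier's own median move is 0.9 kcal/mol: twice as much or more; none of these numbers says how accurate the continuum model is.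

Worked on this pair: a move of 0.8 kcal/mol, beyond the allowance of 0.4 kcal/mol; the bromo member has the lower barrier in the gas phase and in the conductor-like model of toluene alike: the order holds.

How often such an estimate holds was counted on some computed cases of the class; for further cases it may hold less often.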